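The forecaster thought first of the two charges in the adduct, which nothing would screen in the gas phase. The reaction as drawn is `[NH2+:3](CCC)[C@]([O-:1])(C1[C@H](Nc2nc(N)nc(O)c2N=1)O)OC.[nH:6]1cccc[c:7]1=[O:5]>>c1(N)nc2N[C@H](O)C([C@]([OH:1])(OC)[NH:3]CCC)=Nc2c(n1)O.c1[c:7]([OH:5])[n:6]ccc1`. The step is a proton relay by way of 2-pyridone which converts a zwitterionic tetrahedral adduct into the neutral form. In the substrate N3 bears H3 and a positive charge, O1 bears a negative charge, and both atoms sit on the same carbon. That carbon also bears a methoxy group and a ring carbon. In the pyridone N6 bears H6, and its neighbour C7 bears O5. O1-H6 and H3-O5 form, while N3-H3 and N6-H6 break. In the products N3 is a neutral amine nitrogen, O1 is a hydroxyl oxygen, and O5 is a hydroxyl oxygen on C7.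

Neutralising such an adduct should release a great deal of energy, even after the cost of forming the hydroxy tautomer of the pyridone (a cost the forecaster was probably mistaken to assume, as the two tautomers are about equally stable in the gas phase). A step so strongly downhill should have an early transition state and a very small barrier. The forecaster assumed that the partners would be preorganised, with short contacts on both sides of the pyridone. It expected each proton to need only a short move. Zero-point and thermal corrections should also flatten so shallow a barrier. The two transfers should be concerted but asynchronous. The forecaster judged O1 the strongest base present and the proton on N6 fairly acidic, so it expected H6 to have moved further than H3 in the transition structure. N6-H6 should be strongly stretched there, with H6 close to the midpoint between N6 and O1. O5 should become a good base only once N6 has started to lose its proton, so N3-H3 should be only moderately stretched.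

The neural network potential OrbMol v2 gave the coordinates and energies. Gas-phase free energy (298 K and 1 atm, low modes after Grimme) is meant, counted from the path's first minimum; in that minimum the molecules form one complex. The step as drawn carries a -3.7 kcal/mol reaction energy from one end of the path to the other, with the products still together as one complex. For the saddle point the calculation shows a barrier that comes to 1.8 kcal/mol. The blind guess of 3.0 kcal/mol for the barrier ended up 1.2 kcal/mol too high. The start is one located arrangement of the partners, in one conformer, which need not be the lowest.

Now the bonds themselves. Wiberg bond orders were computed with GFN2-xTB. The reactants show N3-H3 measuring 1.04 Å at the reactant end and an N6-H6 distance of 1.04 Å at the start of the path. The products show O1-H6 at 0.99 Å at the product end of the path and an H3-O5 distance of 0.99 Å in the path's last minimum. Between these two pictures lies the saddle point, and on its forming side H3-O5 in the transition state, 1.47 Å, is longer than O1-H6, 1.16 Å. The forming bonds there carry an O1-H6 bond order of 0.50 in the transition state and an H3-O5 bond order of 0.20. The breaking bonds carry an N3-H3 bond order of 0.67 and an N6-H6 bond order of 0.37. Inside the pyridone the computed structure shows an O5-C7 bond order of 1.39. For the two breaking bonds, N6-H6 at the saddle, 1.34 Å, is longer than N3-H3, 1.11 Å. The blind forecast of 1.14 Å for N3-H3 in the transition structure came out 0.03 Å too long. The guess of 1.30 Å for N6-H6 ended up 0.04 Å too short. The potential approximates ωB97M-V in def2-TZVPD. To agree with DFT on like steps, the energy of the saddle point was lowered by three tenths of a kcal/mol.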